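Which bonds have to be made and which broken in `COc1ccc([C:5]#[N+:1][CH2-:7])cc1.C[Se][CH:4]=[CH2:8]>>COc1ccc([C:5]2=[N:1][CH2:7][C@H:4]([Se]C)[CH2:8]2)cc1`? As drawn, from left to right, this step is a 1,3-dipolar cycloaddition of a nitrile ylide to an alkene. Two bonds form, C5-C8 and C7-C4. Nothing breaks as drawn.

Now take the two molecules in turn. What do you have on the left? A nitrile ylide whose reacting chain runs from C5 through N1 to C7. C5 carries a benzene ring with a methoxy group para to it, and a triple bond joins C5 to N1. N1 bears the formal positive charge. C7 is a methylene end with the formal negative charge, joined to N1 by a single bond as drawn.

And the partner? It is methyl vinyl selenide, with C4 and C8 as its two alkene carbons. C4 bears one hydrogen and the selenium, and the selenium carries a methyl group. C8 is the methylene end of the alkene, with two hydrogens.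

Which end meets which? As drawn, C5 meets C8, the methylene carbon, and C7 meets C4, the carbon that bears selenium. C8-C4 drops to a single bond.

What is new in the product? You now have a five-membered ring made of one nitrogen and four carbons, with a carbon-nitrogen double bond between C5 and N1. C5 keeps its benzene ring, and C4 keeps its selenium and its hydrogen as the one stereocentre drawn in the ring.

Both barriers are electronic energies in the gas phase, counted from the separated molecules, on geometries from B3LYP-D3(BJ)/def2-SVP. From M06-2X/def2-TZVP to ωB97M-V/def2-TZVP this step's barrier goes from 7.6 kcal/mol to 7.1 kcal/mol: by -0.5 kcal/mol. Of its class 102 steps are computed alike: for them that move has a median of -0.2 kcal/mol, and eight of ten lie between -0.5 kcal/mol and +0.1 kcal/mol: this step lies at the lower edge of that span. The class's median move, -0.2 kcal/mol, is small: what counts on a next step of this class computed alike is the allowance: the barrier at M06-2X/def2-TZVP with the median added came within 0.3 kcal/mol of the barrier at ωB97M-V/def2-TZVP in eight of ten or more of these steps. This step's own sum, 7.4 kcal/mol, misses its barrier at ωB97M-V/def2-TZVP by 0.3 kcal/mol: within the allowance.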